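`CC[C@:5](CC(F)(F)F)([CH2:4]C)[S@@:2](C)=[O:9]`

The first glance at the structures goes to the sulfoxide oxygen O9 in `CC[C@:5](CC(F)(F)F)([CH2:4]C)[S@@:2](C)=[O:9]>>CC/[C:5](CC(F)(F)F)=[CH:4]/C.C[S:2][OH:9]`. The step drawn here, read from left to right, is a sulfoxide syn elimination. S2 carries O9, a methyl group and C5. C5 carries an ethyl group, a trifluoroethyl group, S2 and C4, so no hydrogen stands on it. The trifluoromethyl group is joined to C5 through one methylene carbon. C4 carries a methyl group and two hydrogens, one of them H4. One molecule goes in and two come out: the alkene `C/[CH:4]=[C:5](/CC)CC(F)(F)F` and `C[S:2][OH:9]`, where the former H4 is bonded to O9 and S2 keeps its methyl group. Read off the drawing, H4-C4 and C5-S2 break and H4-O9 forms, all in the same step. C4-C5 rises to a double bond, and S2-O9 drops to a single bond.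

The forecaster pictured O9 reaching over to H4 on C4 with C5-S2 stretching toward cleavage. The forecaster reasoned that the substitution pattern should lower the barrier relative to a simple unbranched sulfoxide. The forecaster argued that the fully substituted C5 should profit as it flattens toward the alkene. A trisubstituted double bond was thought to stabilize the product side and with it the transition state. The forecaster assumed that the inductive pull of the trifluoromethyl group would be attenuated because that group stands one carbon removed from C5. That pull should disfavor positive character at C5 and should push the barrier up by a small amount. The forecaster concluded that this small push would leave the tertiary advantage in place. The hydrogen on C4 was thought to be a reasonable site for abstraction by the weakly basic oxygen. The forecaster inferred one figure for the barrier from these opposed effects. The forecaster judged that C5-S2 should be well stretched at the transition state, and that H4 should stand between C4 and O9. The forecaster concluded that advanced bond breaking and a hydrogen in transit would make the transition state central.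

The calculation starts with the energies. Here the level is ωB97M-V/def2-TZVP//B3LYP-D3(BJ)/def2-SVP in the gas phase, energies are told in electronic energy and a barrier is measured from the minimum at the reactant end of the path, save where something else is named. The step as drawn carries a reaction energy of 5.1 kcal/mol in electronic energy between the minima at the two ends of the path at ωB97M-V/def2-TZVP//B3LYP-D3(BJ)/def2-SVP in the gas phase. The barrier in electronic energy above the minimum at the reactant end of the path in the gas phase, always with the saddle point and the minima on both sides as optimised at B3LYP-D3(BJ)/def2-SVP, comes to 18.9 kcal/mol at B3LYP-D3(BJ)/def2-SVP, 26.5 kcal/mol at M06-2X/6-311+G(d,p), 27.4 kcal/mol at M06-2X/6-31G(d), 27.4 kcal/mol at PBE0-D3(BJ)/def2-TZVP and 31.6 kcal/mol at ωB97M-V/def2-TZVP. The blind forecast of 27.0 kcal/mol for the barrier in electronic energy above the minimum at the reactant end of the path at ωB97M-V/def2-TZVP//B3LYP-D3(BJ)/def2-SVP in the gas phase came out 4.6 kcal/mol too low.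

Now the geometry. The reactant has a C5-S2 distance of 1.93 Å at the reactant end of the path, and the saddle point has a C5-S2 distance of 2.53 Å at the transition state. The forecast of 2.45 Å for C5-S2 came out 0.08 Å too short, which counts as a hit. The migrating hydrogen starts from an H4-C4 distance of 1.10 Å at the reactant end of the path and passes through an H4-C4 distance of 1.31 Å at the transition state. On the oxygen side, the saddle point has an H4-O9 distance of 1.30 Å. The forecast of 1.32 Å for H4-O9 came out 0.02 Å too long, which counts as a hit. The path ends with an H4-O9 distance of 0.97 Å at the product end of the path.

The motion across the saddle point comes next, with a single imaginary frequency of 959i cm-1. Of the stretching of the three forming and breaking bonds in the imaginary mode, H4-O9 makes up 53%. Of the stretching of the three forming and breaking bonds in the imaginary mode, C5-S2 makes up 1%. The path runs in one stage.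

Bonding at the saddle point is the following question. The charges are IAO charges and the bond orders are of Wiberg's kind, in the IAO basis, at B3LYP-D3(BJ)/def2-SVP. The three bonds in change show a bond order of 0.39 for H4-O9 at the transition state, a bond order of 0.49 for H4-C4 and a bond order of 0.35 for C5-S2. The bond order of C5-S2 at the transition state, 0.35, is smaller than that of H4-C4, 0.49. Between the two alkene carbons stands a bond order of 1.32 for C4-C5 at the transition state.

Charge is the next thing to compare between the two points. Sulfur has a charge of 0.99 e on S2 at the reactant end of the path, then a charge of 0.59 e on S2 at the transition state. Oxygen has a charge of -0.88 e on O9 at the reactant end of the path, then a charge of -0.70 e on O9 at the transition state. The carbon that loses sulfur has a charge of -0.08 e on C5 at the reactant end of the path, then a charge of 0.05 e on C5 at the transition state.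

How far have the bonds come? H4-O9 has covered 46% of the way to its product bond order, and H4-C4 has covered 48% of the way to its product bond order. C5-S2 has covered 56% of the way to its product bond order. At the transition state, H4-C4 and H4-O9 are about equally far along. The three forming and breaking bonds have made 50% of their change in bond order on average at the transition state, with a synchronicity of 0.94 at the transition state. The blind forecast that the transition state would be central holds: the transition state is central.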